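Where on its path does the saddle point of the step `FC(F)[C:4]#[N+:2][S-:5].C[C:1](C)=[CH:3]OC(F)(F)F>>C[C:1]1(C)[S:5][N:2]=[C:4](C(F)F)[C@H:3]1OC(F)(F)F` lie, and how does that position stand among the steps of its class?

Two bonds have to be made, C4-C3 and S5-C1. Two further bonds change order as drawn: C4-N2 drops to a double bond, and C3-C1 drops to a single bond. One partner, `FC(F)[C:4]#[N+:2][S-:5]`, brings the chain of C4, N2 and S5; the other, `C[C:1](C)=[CH:3]OC(F)(F)F`, brings the carbons C3 and C1. As drawn, from left to right, this step is a 1,3-dipolar cycloaddition of a nitrile sulfide to an alkene.

In the nitrile sulfide `FC(F)[C:4]#[N+:2][S-:5]`, C4 is triple-bonded to N2, and N2 is bonded to S5, the end of the chain. Formal charges stand on this chain: plus on N2, minus on S5. C4 carries a difluoromethyl group, a carbon with two fluorines and one hydrogen. In the alkene `C[C:1](C)=[CH:3]OC(F)(F)F`, a double bond joins C1 and C3. C1 carries two methyl groups and no hydrogen. C3 carries one hydrogen and a trifluoromethoxy group, attached through its oxygen.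

The new bonds pair the ends of the two partners: S5 bonds to C1, the carbon with the two methyl groups, and C4 bonds to C3, the carbon with the oxygen on it. N2 stays bonded to S5. The three atoms of the chain and the two alkene carbons thus close a five-membered ring in `C[C:1]1(C)[S:5][N:2]=[C:4](C(F)F)[C@H:3]1OC(F)(F)F`, running C1, S5, N2, C4, C3 and back to C1. The formal charges are gone in this product.

Counting neighbours gives the same account atom by atom. C1 and C3 each have three neighbours in the alkene and four in the product. C4 goes from two neighbours to three, S5 from one to two, and N2 has two on both sides. Every group stays on its atom: the difluoromethyl group on C4, the two methyl groups on C1, the trifluoromethoxy group on C3. The two fluorinated groups now stand on neighbouring ring carbons, C4 and C3. C3 is the one stereocentre of the product as drawn.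

Energies are electronic, at B3LYP-D3(BJ)/def2-SVP in the gas phase, counted from the complex of the two partners; how far a bond has come means the share made of its change in Wiberg bond order between the path's two ends. 14.4 kcal/mol is the barrier, -37.4 kcal/mol the reaction energy. The saddle point has C4-C3 at 2.16 Å (bond order 0.30) and S5-C1 at 2.92 Å (bond order 0.22). 27%: so far, on the mean, the two forming bonds have come at the saddle point; over 410 steps of the class, computed alike, the median is 27%, and the middle eight tenths run from 22% to 32%: this step lies inside that span. Up to a reaction energy of -33.6 kcal/mol, their median, these steps make up the more downhill half, with saddle points at a median of 26%; the other half at 29%: in this class the bonds have come less far at the saddle points of the more downhill steps; this step is of the more downhill half. Three classes computed alike, in the order of their median reaction energies, each with that median and with the median of how far the bonds have come at its saddle points: this step's own class, 410 steps: -33.6 kcal/mol, 27%; 37 steps of the kind a transfer of two hydrogens from formic acid to an imine, drawn as one step: -17.3 kcal/mol, 50%; 508 steps of the kind a [1,5]-sigmatropic hydrogen shift: -3.4 kcal/mol, 49%. On a next step of this step's class allow for 5 points to either side of the class's median: eight of ten or more of its steps lie within that; less far the more downhill that next step is. B3LYP-D3(BJ)/def2-SVP puts this step's reaction energy too high: on the same geometries ωB97M-V/def2-TZVP gives -47.8 kcal/mol. At ωB97M-V/def2-TZVP the median reaction energy for this step's class would be about -44 kcal/mol in place of -33.6 kcal/mol.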